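`COCC[C@@:1]1([O:5]C)[N:2]=[N:6]1`

Two groups sit on the reacting carbon C1: a methoxy group, bonded through O5, and a two-carbon chain that ends in a second methoxy group. The reaction as drawn is `COCC[C@@:1]1([O:5]C)[N:2]=[N:6]1>>COCC[C:1][O:5]C.[N:2]#[N:6]`. As drawn, from left to right, this step is a loss of dinitrogen from a diazirine to a carbene.

The reactant holds one ring, and that ring has three members. Its ring atoms are C1, N2 and N6. C1 has four bonds and carries no hydrogen: one to N2, one to N6, one to O5 and one to a methylene group of the chain. N2 and N6 are joined by a double bond, and each nitrogen has a single bond to C1. Neither nitrogen bears any other group. O5 links C1 to a methyl group. Along the chain, a second methylene group stands next to the first, and then come the ether oxygen and its methyl group. No atom in the drawing carries a formal charge.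

Two bonds break in this step, C1-N2 and C1-N6, and the ring opens. No new bond forms to a further atom, and one molecule gives two. The two nitrogens leave as dinitrogen, where N2 and N6 share a triple bond and carry nothing else. The other product keeps all its carbon and oxygen atoms, and what is new in it is C1 with just two bonds, one to O5 and one to the chain, and still no hydrogen.

Counted from the reactant at its lowest located minimum; in this class one molecule passes through the saddle point; all at B3LYP-D3(BJ)/def2-SVP, geometries and harmonic frequencies too, as an ideal gas at 298.15 K and 1 atm. From electronic to Gibbs free energy a barrier adds three changes: zero-point energy, thermal enthalpy, and entropy times minus the temperature. A correction of -3.0 kcal/mol leads from 29.6 kcal/mol in electronic energy to 26.6 kcal/mol in free energy. One molecule keeps its translation and nearly all its rotation: the entropy term alone comes to -1.0 kcal/mol. Over 53 counted reactions of the class: a median of -2.1 kcal/mol, -2.8 kcal/mol to -1.3 kcal/mol for four in five; here it lies under that range. A margin of 0.8 kcal/mol around the electronic barrier less 2.1 kcal/mol took in at least four in five of these reactions: keep it for a further reaction. 29.6 kcal/mol less 2.1 kcal/mol leaves 27.5 kcal/mol; computed: 26.6 kcal/mol; the gap, 0.9 kcal/mol, lies outside the margin.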